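As drawn, the reactant `O=[C:7]=[C:6]=[N:9][OH:5]` is a short chain. C7 carries a doubly bonded oxygen at one end and is doubly bonded to C6. C6 is doubly bonded to N9, and N9 bears the hydroxyl oxygen O5 through a single bond. The product `O=[C:7]([C:6]#[N:9])[OH:5]` has the same hydroxyl oxygen on C7, next to the carbonyl oxygen, and a cyano group made of C6 and N9.

Which bonds must change to get from one to the other? O5-C7 forms and O5-N9 breaks. C7-C6 drops to a single bond, and N9-C6 is drawn as a triple bond in the product. The hydroxyl group keeps its hydrogen throughout. At the transition state the reacting atoms O5, N9, C6 and C7 form a ring of four atoms.

What would one expect from the structures alone? The forecaster reasoned that the lone pairs on O5 would attack C7, a carbon it thought to be strongly electrophilic. It reasoned that the bond from nitrogen to oxygen would be weak and should give way only once the new bond to carbon had developed, so that O5-C7 should change ahead of O5-N9. The forecaster pictured awkward angles and poor overlap in the four-membered arrangement, which should keep the barrier from being small. It thought that the weak bond and a large energetic payoff would hold the barrier below that of an ordinary four-centre shift. The forecaster argued that the payoff and the cost of the ring should balance, so that the transition state would sit in the middle of the path. It expected the cleavage at nitrogen to come as a separate phase past the top, so that the path would run in two stages.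

Two conventions are needed for what comes next. For the energies, barriers are counted from the minimum at the reactant end of the path; unless something else is named they are given in electronic energy, in the gas phase, at B3LYP-D3(BJ)/def2-SVP. For the bonds, by bond order is meant the Wiberg bond order in the IAO basis, by charge the IAO charge.

Where do the hydroxyl oxygen and its two partners stand at the start of the bond changes? In the calculation, 1% into the stretch of the path in which the bonds change, the electronic energy at B3LYP-D3(BJ)/def2-SVP in the gas phase stands at 15.9 kcal/mol above the minimum at the reactant end of the path; O5-C7 is 2.23 Å long (bond order 0.09), O5-N9 is 1.45 Å long (0.99).

How high is the top of the path? The saddle point gives a barrier of 28.4 kcal/mol in electronic energy above the minimum at the reactant end of the path at B3LYP-D3(BJ)/def2-SVP in the gas phase. A single-point energy on the same geometry gives a barrier of 22.8 kcal/mol in electronic energy above the minimum at the reactant end of the path at ωB97M-V/def2-TZVP//B3LYP-D3(BJ)/def2-SVP in the gas phase. On the height, the blind forecast of 33.0 kcal/mol for the barrier in electronic energy above the minimum at the reactant end of the path at B3LYP-D3(BJ)/def2-SVP in the gas phase lies 4.6 kcal/mol over the calculated value.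

Where along the stretch does that top lie? By the computed path, the transition state comes at 34% of the stretch of the path in which the bonds change. The blind forecast that the transition state would be central does not hold: judged by how far the bond changes have come, the transition state is early.

Which of the two bonds at O5 changes ahead of the other? Turning to the sequence: the forecast that O5-C7 would change before O5-N9 along the path stays open: the calculation does not settle it.

Does the path show separate phases? The forecast that the path would run in two stages does not hold: along the path the bonds change in one stage.

What remains to look at is the far end, where O5 has settled on C7 and the cyano group is in place: 100% into the stretch of the path in which the bonds change, the electronic energy at B3LYP-D3(BJ)/def2-SVP in the gas phase stands at 36.1 kcal/mol below the minimum at the reactant end of the path; O5-C7 is 1.41 Å long (bond order 1.03), O5-N9 is 2.31 Å long (0.04).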